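Start with the groups on the alkenes. `C/[CH:5]=[CH:9]/OC` has a methyl group on C5 and a methoxy group on C9, while `C/[CH:5]=[CH:9]/C` has a methyl group on both C5 and C9. Each meets the partner `[O-:6][N+:8]#[C:3]Br`, which has a bromine on C3 and has O6 at the other end of the chain through N8. Drawn in full for the methoxy member, the reaction is `Br[C:3]#[N+:8][O-:6].CO/[CH:9]=[CH:5]/C>>CO[C@@H:9]1[O:6][N:8]=[C:3](Br)[C@H:5]1C`. C3-C5 forms and O6-C9 forms, and the product `CO[C@@H:9]1[O:6][N:8]=[C:3](Br)[C@H:5]1C` is a five-membered ring. The one change sits directly on C9, an atom that gains a new bond.

The forecaster reasoned that the bromine on C3 would make the dipole hungry for electrons from the alkene. It reasoned that the methoxy oxygen would push electron density onto C5 for the attack on C3. Positive character at C9 should also be eased by that same oxygen. The forecaster thought a methyl on C9 would donate only weakly. The forecaster expected the methoxy member to have the lower barrier, and it guessed a size for the gap as well.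

Unless something else is named, barriers are counted from the separated molecules and given in electronic energy, in the gas phase, at ωB97M-V/def2-TZVP//B3LYP-D3(BJ)/def2-SVP. On the order of the pair: the blind forecast that the methoxy member would have the lower barrier holds: the barrier in electronic energy above the separated molecules at ωB97M-V/def2-TZVP//B3LYP-D3(BJ)/def2-SVP in the gas phase for the methoxy member, 9.4 kcal/mol, is lower than that for the methyl member, 10.9 kcal/mol. The blind forecast of 2.5 kcal/mol for the gap by which the methoxy member would lie below the other, both barriers taken in electronic energy above the separated molecules at ωB97M-V/def2-TZVP//B3LYP-D3(BJ)/def2-SVP in the gas phase, came out 1.0 kcal/mol too large, which counts as a hit.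

In the calculation, the barrier in electronic energy above the separated molecules at ωB97M-V/def2-TZVP//B3LYP-D3(BJ)/def2-SVP in the gas phase of the methoxy member lies 1.5 kcal/mol below that of the methyl member. For the geometry calculation itself, the barrier in electronic energy above the separated molecules at B3LYP-D3(BJ)/def2-SVP in the gas phase for the methyl member, 5.9 kcal/mol, is higher than that for the methoxy member, 4.0 kcal/mol.

Now to the transition states themselves. The bond orders are of Wiberg's kind, in the IAO basis and the charges are IAO charges, at B3LYP-D3(BJ)/def2-SVP. In each member the reacting atoms form a ring of five atoms at the transition state. On timing, the transition state is early in both members. The two members are about the same in the mean share of their change in bond order that the two forming bonds have made and the charge on C3, all at the transition state.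

The methoxy group sits on C9. The atom to look at next is C9 itself, and there the charge on C9 at the transition state of the methyl member, -0.09 e, is more negative than that at the transition state of the methoxy member, 0.09 e. Its partner in the O6-C9 bond is O6, where the charge on O6 at the transition state of the methoxy member, -0.36 e, is more negative than that at the transition state of the methyl member, -0.32 e.

How evenly do the two new bonds change? On that score, the synchronicity at the transition state of the methyl member, 0.86, is larger than that at the transition state of the methoxy member, 0.72. The step ends in the five-membered ring, and for that end point the reaction energy in electronic energy between the separate, relaxed molecules of the two sides at ωB97M-V/def2-TZVP//B3LYP-D3(BJ)/def2-SVP in the gas phase for the methoxy member, -62.9 kcal/mol, is lower than that for the methyl member, -59.5 kcal/mol.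

That leaves the alkene carbon that takes up C3, where the charge on C5 at the transition state of the methyl member, -0.13 e, is more positive than that at the transition state of the methoxy member, -0.18 e.

Which charge at the transition state goes along with the barrier in this pair?

In this pair the lower barrier in electronic energy above the separated molecules at ωB97M-V/def2-TZVP//B3LYP-D3(BJ)/def2-SVP in the gas phase goes with the more negative charge on C5 at the transition state.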